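I start from what the forecaster had: the structures, the bonds that change, the level and the medium, and no number of the calculation. The reaction as drawn is `N[C:2]1([OH:8])[N:9]=[CH:7][C-:3]=[NH+:1]1>>N[c:2]1[n:9][cH:7][c:3]([OH:8])[nH:1]1`. I read the reactant first. It is a five-membered ring of N1, C2, N9, C7 and C3. C2 carries the amino group and the hydroxyl O8. C3 bears the formal negative charge and N1 the formal positive one, and those two atoms share a double bond. C2 and C3 are both bonded to N1, with no bond between them. In the product O8 sits on C3, and C2 keeps the amino group. So C3-O8 forms and C2-O8 breaks.

Now the forecaster's path. It reasoned that the hydroxyl would have to travel across N1. It pictured O8 bridging C2 and C3 at the transition state. The forecaster argued that the amino group and N9 would help C2 let the oxygen go. It thought that C3 would take up an oxygen lone pair. The forecaster judged that the bridge would cost energy all the same. It reasoned from that balance to a figure for the barrier. It reasoned that the bridge would force both carbon-oxygen distances to be similar and stretched. It concluded that the bridge would be roughly symmetric and that the transition state would be central.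

I turn to the calculation and fix the ground rules: the level is ωB97M-V/def2-TZVP//B3LYP-D3(BJ)/def2-SVP in the gas phase and the energies are given in electronic energy, unless something else is named; a barrier is counted from the minimum at the reactant end of the path. Height of the climb comes first. On the geometries optimised at B3LYP-D3(BJ)/def2-SVP, the saddle point's and those of the minima on both sides, the barrier in electronic energy above the minimum at the reactant end of the path in the gas phase comes to 56.4 kcal/mol at B3LYP-D3(BJ)/def2-SVP, 63.1 kcal/mol at M06-2X/def2-TZVP and 58.7 kcal/mol at ωB97M-V/def2-TZVP. The blind forecast of 28.0 kcal/mol for the barrier in electronic energy above the minimum at the reactant end of the path at ωB97M-V/def2-TZVP//B3LYP-D3(BJ)/def2-SVP in the gas phase was 30.7 kcal/mol too low. Across the whole step, I have a -49.6 kcal/mol reaction energy in electronic energy between the minima at the two ends of the path at ωB97M-V/def2-TZVP//B3LYP-D3(BJ)/def2-SVP in the gas phase.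

I move to the geometry, and to the breaking bond. The path starts from a C2-O8 distance of 1.40 Å at the reactant end of the path and reaches a C2-O8 distance of 2.06 Å at the transition state. The forecast of 1.92 Å for C2-O8 was 0.14 Å too short, which counts as a hit. The forming bond is my next stop, with a C3-O8 distance of 2.13 Å. The forecast of 2.02 Å for C3-O8 was 0.11 Å too short, which counts as a hit. The path ends at a C3-O8 distance of 1.35 Å at the product end of the path. I set the two side by side: C3-O8 at the transition state, 2.13 Å, is longer than C2-O8, 2.06 Å. The saddle point has a single imaginary frequency of 450i cm-1. Of the stretching of the two forming and breaking bonds in the imaginary mode, C2-O8 makes up 61%.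

Now I need a convention for bonding: bond orders are Wiberg bond orders in the IAO basis and charges are IAO charges, at B3LYP-D3(BJ)/def2-SVP. I read a bond order of 0.38 for C3-O8 at the transition state beside a bond order of 0.34 for C2-O8. In the ring I note a bond order of 1.09 for C2-N9, a bond order of 1.03 for C3-C7 and a bond order of 1.76 for C7-N9. The ring count closes with a bond order of 1.22 for N1-C3.

Charges next. I begin with -0.53 e on O8 at the reactant end of the path, then -0.67 e on O8 at the transition state. The second pair is 0.47 e on C2 at the reactant end of the path, then 0.44 e on C2 at the transition state. The third pair is -0.22 e on C3 at the reactant end of the path, then -0.15 e on C3 at the transition state.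

How far have the two bonds come? C3-O8 has made 35% of its change in bond order, and C2-O8 has made 66% of its change in bond order. On average the two forming and breaking bonds stand at 50% of their change in bond order. I also write down a synchronicity of 0.69 at the transition state. At the transition state, C2-O8 is further along than C3-O8. Along the path the bonds change in one stage. That leaves the look of the transition state. The blind forecast that the transition state would be central holds: this is a central transition state.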